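`O[CH:2]=[O:1].O=[C:3]1NC[C:5]1=O`

At the saddle point the reacting atoms O1, C2, C3 and C5 form a ring of four atoms, and every bond that changes lies within it. The two molecules are formic acid, `O[CH:2]=[O:1]`, and the four-membered cyclic keto lactam `O=[C:3]1NC[C:5]1=O`. In the lactam, C3 is the amide carbonyl carbon and C5 the ketone carbonyl carbon beside it. The carbonyl unit of the acid enters between these two atoms. C2-C3 forms, C5-O1 forms, and C5-C3 breaks. C2-O1, drawn double in the acid, drops to a single bond. The product `O=[C:3]1NC[C:5](=O)[O:1][CH:2]1O` is a six-membered ring in which O1 is the ring oxygen of a lactone and C2 carries the hydroxyl group of the former acid.

Two bonds form and one breaks in a single step, which leaves the energetic questions open. How high is the barrier, and how does its value depend on the level at which it is evaluated? The convention has to be fixed beforehand: the level is B3LYP-D3(BJ)/def2-SVP in the gas phase and the energies are given in electronic energy, unless something else is named; a barrier is counted from the separated molecules. The saddle point and the minima on both sides were optimised at that level, and every other level enters as a single point on those structures. For this step the calculation finds that on the geometries optimised at B3LYP-D3(BJ)/def2-SVP, the saddle point's and those of the minima on both sides, the barrier in electronic energy above the separated molecules in the gas phase comes to 43.1 kcal/mol at B3LYP-D3(BJ)/def2-SVP, 48.3 kcal/mol at B3LYP/def2-SVP and 47.0 kcal/mol at ωB97M-V/def2-TZVP. What does the dispersion term contribute within this pair of related levels? Here at B3LYP-D3(BJ)/def2-SVP, in electronic energy, the D3(BJ) dispersion term lowers the barrier, counted from the separated molecules, by 5.2 kcal/mol. The remaining level differs in name on both counts, and set against B3LYP-D3(BJ)/def2-SVP, ωB97M-V/def2-TZVP//B3LYP-D3(BJ)/def2-SVP raises the barrier, counted from the separated molecules, by 3.9 kcal/mol, both in electronic energy in the gas phase.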